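Start with what the drawing gives. In `O=[CH:7]C(O)(O)O` the carbon C7 carries a doubly bonded oxygen, the hydrogen H7 and a neighbouring carbon that bears three hydroxyl groups. In `C[CH:9]=[CH2:1]` the double bond runs between C1, a methylene end, and C9, which carries a methyl group and one hydrogen. The product is `C[CH2:9][CH2:1][C:7](=O)C(O)(O)O`.

What has to happen to get from one side to the other? C7-H7 breaks. C1-C7 forms, which ties the carbonyl carbon to the methylene end. C9-H7 forms, which places the hydrogen on the carbon next to the methyl group. C1-C9 drops to a single bond. The carbonyl oxygen and the three hydroxyl groups are drawn alike on both sides of the arrow.

At the saddle point the reacting atoms C7, H7, C9 and C1 form a ring of four atoms. The saddle point and the minima on both sides of it were optimised at B3LYP-D3(BJ)/def2-SVP in the gas phase; each other level named below is a single point on those structures.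

A sceptic now asks what a barrier for this step is worth as a bare figure. How high is the climb, and how does the value move when the level is changed while the structures stay as they are? Before any energy can be read, its convention has to be known: energies are given in electronic energy at B3LYP-D3(BJ)/def2-SVP in the gas phase, unless something else is named, and a barrier is counted from the separated molecules.

The shifts come before the barriers. The nearest level by name keeps the basis set: set against B3LYP-D3(BJ)/def2-SVP, B3LYP/def2-SVP//B3LYP-D3(BJ)/def2-SVP raises the barrier, counted from the separated molecules, by 5.8 kcal/mol, both in electronic energy in the gas phase. Next in line is a level with another name and another basis set: set against B3LYP-D3(BJ)/def2-SVP, M06-2X/def2-TZVP//B3LYP-D3(BJ)/def2-SVP raises the barrier, counted from the separated molecules, by 3.5 kcal/mol, both in electronic energy in the gas phase. The remaining level shares that second basis set: set against B3LYP-D3(BJ)/def2-SVP, ωB97M-V/def2-TZVP//B3LYP-D3(BJ)/def2-SVP raises the barrier, counted from the separated molecules, by 3.7 kcal/mol, both in electronic energy in the gas phase.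

What, then, are the barriers themselves, taken in the same order of levels? For this saddle point, with the saddle point and the minima on both sides kept as optimised at B3LYP-D3(BJ)/def2-SVP, the barrier in electronic energy above the separated molecules in the gas phase comes to 35.6 kcal/mol at B3LYP-D3(BJ)/def2-SVP, 41.5 kcal/mol at B3LYP/def2-SVP, 39.1 kcal/mol at M06-2X/def2-TZVP and 39.3 kcal/mol at ωB97M-V/def2-TZVP.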